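Note to self, read the groups on the reacting atoms straight off the drawing: `C=[CH:7][N@@H+:5](C)[O-:4]>>C=[CH:7][O:4][NH:5]C`. The steps classed with this one are steps that start from one molecule, taken from a public data set and computed anew; they share one pattern of bonds with it: a carbon-oxygen bond forms and a carbon-nitrogen bond breaks. Of a structure only the changing bonds, and which of them have an atom in common, decide on membership; 10 non-hydrogen atoms is the largest member's size.

Now the drawing itself. The reactant `C=[CH:7][N@@H+:5](C)[O-:4]` is one small molecule with both formal charges on neighbouring atoms: N5 carries the plus, O4 the minus. N5 has four different substituents: a hydrogen, a methyl group, O4, and the vinyl group, which it holds through C7. N5 is a stereocentre as drawn. O4 is bonded to N5 alone. C7 is the inner carbon of the vinyl group: it has one hydrogen, a double bond to the methylene end, and its single bond to N5. The reacting atoms form a short chain, with N5 in the middle, C7 on one side and O4 on the other. Worth remembering: C7 is the atom that the two changing bonds have in common. In the same step C7-O4 forms and N5-C7 breaks, so the vinyl group passes from nitrogen to oxygen. The product `C=[CH:7][O:4][NH:5]C` is neutral, and the new thing in it is the C7-O4 bond: O4 now bears the vinyl group and N5, and N5 now bears its hydrogen, its methyl group and O4.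

Geometries from B3LYP-D3(BJ)/def2-SVP; on them electronic energies in the gas phase, barriers from the minimum at the reactant end of the path. The barrier of this step: 31.7 kcal/mol at M06-2X/def2-TZVP; 31.4 kcal/mol at ωB97M-V/def2-TZVP; the move, -0.3 kcal/mol. Of its class 145 steps are computed alike: for them that move has a median of -2.1 kcal/mol, and eight of ten lie between -3.2 kcal/mol and +0.1 kcal/mol: this step lies inside that span. The class moves by -2.1 kcal/mol in the median, by less than its allowance; on a single step the median may help or not; for a next step of this class computed alike, add the class's median to its barrier at M06-2X/def2-TZVP and allow 2.2 kcal/mol either way for the barrier at ωB97M-V/def2-TZVP: the sum lay that near in eight of ten or more of the steps counted. Left as it stands, this step's 31.7 kcal/mol at M06-2X/def2-TZVP lies 0.3 kcal/mol from its barrier at ωB97M-V/def2-TZVP; adding the median gives 29.6 kcal/mol and leaves 1.8 kcal/mol: within the allowance; here the barrier at M06-2X/def2-TZVP taken as it is lies nearer than the sum. This step belongs to the 145 steps counted.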